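`FC(F)(F)[C:8]#[N+:2][O-:3].COC(=O)[C:6]1=[CH:1]C(=O)C=CC1=O>>COC(=O)[C@@:6]12C(=O)C=CC(=O)[C@@H:1]1[C:8](C(F)(F)F)=[N:2][O:3]2`

`FC(F)(F)[C:8]#[N+:2][O-:3].O=C1C=CC(=O)[CH:1]=[C:6]1Cl>>O=C1C=CC(=O)[C@H:1]2[C:8](C(F)(F)F)=[N:2][O:3][C@@:6]12Cl`

Each of the two reactions drawn here, read from left to right, is a 1,3-dipolar cycloaddition of a nitrile oxide to an alkene.

The two structures differ at one position: C6 of the quinone carries a methoxycarbonyl group in the methoxycarbonyl member and a chlorine atom in the chloro member. That group stands directly on a reacting atom, one that receives a new bond. The rest of the two drawings is identical. One partner in both reactions is trifluoroacetonitrile oxide, the chain C8, N2, O3, with a positive formal charge on N2 and a negative one on O3; C8 bears a trifluoromethyl group. The other partner in each is a quinone: a six-membered ring with two ketone carbonyl groups opposite each other and two carbon-carbon double bonds. Of these double bonds, C1-C6 is the one that reacts, and C1 carries a hydrogen atom. Two bonds form, C8-C1 and O3-C6, and no bond is drawn as breaking. C8-N2, triple in the nitrile oxide, is double in the product, and C1-C6, double in the quinone, is single there. Each product is bicyclic: a new five-membered ring of C1, C8, N2, O3 and C6 is fused along C1-C6 to the six-membered ring, which keeps both ketone carbonyl groups and its other carbon-carbon double bond. C6 is now a ring-fusion carbon bearing O3 and the varied group.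

Gaps of 1.0 kcal/mol or less are left uncalled; a barrier means, for both members, the height above the separated molecules; both media use one set of geometries, optimised in the gas phase; the kind of energy and the level stay the same throughout: electronic energy, at B3LYP-D3(BJ)/def2-SVP.

The methoxycarbonyl member comes to a barrier of 2.7 kcal/mol in the gas phase, the chloro member to one of 5.6 kcal/mol: the methoxycarbonyl member has the lower barrier, by 2.9 kcal/mol.

In a conductor-like polarizable continuum model of toluene, the methoxycarbonyl member has a barrier of 3.3 kcal/mol and the chloro member one of 6.0 kcal/mol; the methoxycarbonyl member's is the lower by 2.7 kcal/mol.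

Between the gas phase and the conductor-like model of toluene the two barriers move by +0.6 kcal/mol (the methoxycarbonyl member) and +0.4 kcal/mol (the chloro member); taken as the chloro member's barrier less the methoxycarbonyl member's, the gap is +2.9 kcal/mol in the gas phase and +2.7 kcal/mol in the conductor-like model of toluene, a move of 0.2 kcal/mol.

With 781 pairs of 884 reactions of this class counted, a gap moves by 0.2 kcal/mol in the median where a barrier moves by 0.9 kcal/mol (sizes alone), and by 0.4 kcal/mol or less in eight pairs of ten; counted over the 445 pairs whose gap is called in the gas phase: the same order in the conductor-like model of toluene in 420, the other order in none, too close to call in 25; this pair is among those counted.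

Where a further pair of the class comes in, the estimate of the gap in the conductor-like model of toluene is the gap in the gas phase, to within 0.4 kcal/mol in eight cases of ten; the barriers themselves move at least twice as far: 0.9 kcal/mol in the median against 0.2 kcal/mol; how true the continuum model is lies outside these numbers.

This pair's own move of the gap, 0.2 kcal/mol, lies within the 0.4 kcal/mol that covers eight cases of ten; the order of the two holds, with the methoxycarbonyl member the lower in the gas phase as in the conductor-like model of toluene.

How often such an estimate holds was counted on some computed cases of the class; for further cases it may hold less often.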